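`[CH2:3]=[S+:9][O-:1].C[C:8]#[CH:4]`

A methylene end, C3, sits on sulfur in `[CH2:3]=[S+:9][O-:1]`: C3 is doubly bonded to S9, which carries a formal positive charge, and S9 is singly bonded to O1, which carries a formal negative charge. The two hydrogens on C3 are the only substituents on the three-atom chain. In the second molecule, propyne, `C[C:8]#[CH:4]`, a methyl group sits on C8 of the triple bond C4-C8, and C4 bears one hydrogen. The reaction as drawn is `[CH2:3]=[S+:9][O-:1].C[C:8]#[CH:4]>>C[C:8]1=[CH:4][CH2:3][S:9][O:1]1`. As drawn, from left to right, this step is a 1,3-dipolar cycloaddition of a sulfine (a thiocarbonyl oxide) to an alkyne.

The sulfine contributes the chain of three atoms C3, S9 and O1, with C3 and O1 as its two ends. The alkyne contributes the two atoms C4 and C8. Two bonds form, and the drawn structures show none that breaks. C3-C4 forms between the methylene carbon and the alkyne carbon that bears hydrogen. O1-C8 forms between the oxygen and the alkyne carbon that bears the methyl group. The ends of the chain thus pair with the alkyne in one definite sense: methylene carbon to hydrogen-bearing carbon, oxygen to methyl-bearing carbon. C3-S9 drops to a single bond, and C4-C8 drops to a double bond.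

New in the product is a five-membered ring of three carbons, one sulfur and one oxygen. In this ring C3 is a methylene group between C4 and S9, C4 keeps its hydrogen, and C8 bears the methyl group and O1. S9 and O1 carry no formal charge, and each has two single bonds.

B3LYP-D3(BJ)/def2-SVP for energies, geometries and harmonic frequencies alike, ideal gases at 298.15 K and 1 atm each; in this class two molecules meet at the saddle point, and barriers count from the separated molecules. The Gibbs free energy of activation is the electronic barrier plus the changes in zero-point energy and thermal enthalpy, plus the entropy term, which is minus the temperature times the change in entropy. The barrier goes from 11.0 kcal/mol in electronic energy to 23.3 kcal/mol in free energy: by +12.3 kcal/mol. By itself the entropy term is +11.6 kcal/mol: two molecules that moved freely are one unit at the saddle point, and that motion is now vibration. 615 reactions of the class are counted: their median correction is +13.8 kcal/mol, and four of five run from +12.6 kcal/mol to +15.3 kcal/mol; here it lies under that range. Adding 13.8 kcal/mol to the electronic barrier of each of these reactions gave the one in free energy to within 1.5 kcal/mol in at least four cases in five: the margin to keep. 11.0 kcal/mol plus 13.8 kcal/mol makes 24.8 kcal/mol; computed: 23.3 kcal/mol; the gap, 1.5 kcal/mol, lies inside the margin; the margin is the longer of that range's two sides from the median, so a reaction beyond the end nearer the median can still lie inside it. The def2-SVP basis is too small for the bonds of oxidised sulfur. B3LYP-D3(BJ)/def2-SVP puts this step's electronic barrier too low: on the same geometries ωB97M-V/def2-TZVP gives 20.9 kcal/mol.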